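The first thought on seeing the structures would be of a dipole with two reactive ends meeting a triple bond with two different substituents. The reaction as drawn is `[CH:1]#[N+:5][NH-:9].C[C:3]#[C:6]c1ccoc1>>C[c:3]1[cH:1][n:5][nH:9][c:6]1-c1ccoc1`. As drawn, from left to right, this step is a 1,3-dipolar cycloaddition of a nitrile imine to an alkyne. Partner A is `[CH:1]#[N+:5][NH-:9]`, which bears C1, N5 and N9, and partner B is `C[C:3]#[C:6]c1ccoc1`, which bears C3 and C6.

In partner A, C1 carries one hydrogen and a triple bond to N5, N5 bears the formal positive charge, and N9 bears the formal negative charge and one hydrogen. In partner B, C3 carries the methyl group and C6 carries the furan ring, with a triple bond between these two carbons. The methyl group and the furan ring both stand outside the reacting atoms. Two bonds form, C1-C3 and N9-C6, and they close a five-membered ring made of C1, N5, N9, C6 and C3. In the product the methyl group stays on C3, the furan ring stays on C6, and N9 and C1 each keep their hydrogen.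

The forecaster reasoned that C1 would be the nucleophilic end of the dipole. It argued that C3 would be the more electrophilic carbon of the triple bond, and that the nitrogen end would be the less nucleophilic terminus. The forecaster thought the furan ring would stabilize the charge building at C6. The forecaster expected C1-C3 to be the shorter contact at the transition state, and it expected N9-C6 to be the longer one. For the height of the step, the forecaster judged that the methyl group would deactivate the triple bond somewhat. It thought the furan ring would offer weak activation only. The forecaster concluded that the barrier would lie toward the upper end of its range. The forecaster pictured both new contacts still distant from their bonded lengths, and it pictured the triple bond only slightly bent. It concluded that the transition state would be early.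

Now the calculation. What follows is electronic energy at M06-2X/def2-TZVP on geometries from B3LYP-D3(BJ)/def2-SVP in the gas phase, with each barrier counted from the complex of the two partners, wherever nothing else is named. The orbitals of the two partners are the natural place to begin. Partner A carries the HOMO of partner A at -6.5 eV at B3LYP-D3(BJ)/def2-SVP and the LUMO of partner A at -0.7 eV at B3LYP-D3(BJ)/def2-SVP. Partner B carries the HOMO of partner B at -6.1 eV at B3LYP-D3(BJ)/def2-SVP and the LUMO of partner B at -0.3 eV at B3LYP-D3(BJ)/def2-SVP. The gap from the HOMO of partner B to the LUMO of partner A at B3LYP-D3(BJ)/def2-SVP, 5.4 eV, is smaller than the gap from the HOMO of partner A to the LUMO of partner B at B3LYP-D3(BJ)/def2-SVP, 6.3 eV.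

The climb to the transition state is the next question. One figure for it is a barrier that comes to 8.4 kcal/mol above the separated molecules, in electronic energy at B3LYP-D3(BJ)/def2-SVP in the gas phase. Each partner has to be deformed on the way up. The electronic distortion energy of partner A at B3LYP-D3(BJ)/def2-SVP in the gas phase, 10.8 kcal/mol, is larger than that of partner B, 8.3 kcal/mol. Against these stands an electronic interaction energy of -10.6 kcal/mol between the two distorted partners at the transition state at B3LYP-D3(BJ)/def2-SVP in the gas phase. The calculation then arrives at a barrier that comes to 17.1 kcal/mol above the complex of the two partners, in electronic energy at M06-2X/def2-TZVP//B3LYP-D3(BJ)/def2-SVP in the gas phase. The blind forecast of 19.0 kcal/mol for the barrier in electronic energy above the complex of the two partners at M06-2X/def2-TZVP//B3LYP-D3(BJ)/def2-SVP in the gas phase was 1.9 kcal/mol too high, which counts as a hit. The step as a whole carries a reaction energy of -100.1 kcal/mol between the minima at the two ends of the path, in electronic energy at M06-2X/def2-TZVP//B3LYP-D3(BJ)/def2-SVP in the gas phase. The path runs in one stage.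

Next, the geometry of the transition state, where the two contacts between the partners are the quantities to look at. The optimised structure has a C1-C3 distance of 2.30 Å at the transition state. The forecast of 2.25 Å for C1-C3 was 0.05 Å too short, which counts as a hit. Across the other gap stands an N9-C6 distance of 2.47 Å. The forecast of 2.45 Å for N9-C6 was 0.02 Å too short, which counts as a hit. The same two bonds finish with a C1-C3 distance of 1.42 Å at the product end of the path and an N9-C6 distance of 1.37 Å.

A further view comes from the electrons. The bond orders are of Wiberg's kind, in the IAO basis and the charges are IAO charges, at B3LYP-D3(BJ)/def2-SVP. The forming bonds show a C1-C3 bond order of 0.24 at the transition state and an N9-C6 bond order of 0.18. Within the partners stand an N5-N9 bond order of 1.50, a C1-N5 bond order of 2.13 and a C3-C6 bond order of 2.50. C1-C3 has covered 18% of the way to its product bond order, and N9-C6 has covered 14% of the way to its product bond order. The two forming bonds have made 16% of their change in bond order on average. Where on the path, then, does the transition state stand? The blind forecast that the transition state would be early holds: the saddle point is early.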